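`COc1ccc(/[CH:2]=[N+:7](/C)[O-:4])cc1.[CH2:1]=[S:8]`

Start with what sits on the atoms that will react. C2 is the carbon of the nitrone: it carries one hydrogen and an aryl ring with a methoxy group at the position opposite, and it is double-bonded to N7. N7 bears a methyl group and the oxygen O4, and the drawing gives N7 a plus charge and O4 a minus charge. The partner has only two hydrogens on C1, with S8 double-bonded to that carbon. Written out, the step is `COc1ccc(/[CH:2]=[N+:7](/C)[O-:4])cc1.[CH2:1]=[S:8]>>COc1ccc([C@H:2]2[N:7](C)[O:4][CH2:1][S:8]2)cc1`.

As drawn, from left to right, this step is a 1,3-dipolar cycloaddition of a nitrone to a thiocarbonyl group.

Reading the two sides against each other, the new bonds are C2-S8 and O4-C1. C2-N7 drops to a single bond, and S8-C1 drops to a single bond. The drawn product carries no formal charges. It holds a five-membered ring, and the nitrogen-oxygen bond of the nitrone stays in place as part of that ring. C1 stands between S8 and O4. C2 becomes a stereocentre, with the hydrogen, the aryl ring, S8 and N7 around it. The methoxy group sits away from the reacting carbon and takes no part in the bond changes as drawn.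

Two terms need fixing before any energy comes in. The level is B3LYP-D3(BJ)/def2-SVP in the gas phase, the energies are given in electronic energy and a barrier is counted from the complex of the two partners, unless something else is named. By bond order is meant the Wiberg bond order in the IAO basis, by charge the IAO charge.

Where on the path does the transition state lie? The transition state comes at 38% of the stretch of the path in which the bonds change. How high is that pass for the two partners? The climb comes out as a 3.0 kcal/mol barrier at B3LYP-D3(BJ)/def2-SVP in the gas phase, in electronic energy, above the complex of the two partners. Beside it stands a 3.6 kcal/mol barrier at ωB97M-V/def2-TZVP//B3LYP-D3(BJ)/def2-SVP in the gas phase, in electronic energy, above the complex of the two partners.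

How much of their way have the two forming bonds covered at that point? Early or late is judged here by the bond orders: on average the two forming bonds have come 34% of their way at the transition state (early under 40%, late over 60%), which makes it early; the place on the way, in per cent of the stretch, is a second measure. Along the path the bonds change in one stage.

Past the transition state, the atoms to watch are still C2 and S8, and O4 and C1. 51% into the stretch of the path in which the bonds change, the electronic energy at B3LYP-D3(BJ)/def2-SVP in the gas phase stands at 1.8 kcal/mol above the complex of the two partners; C2-S8 is 2.53 Å long (bond order 0.37), O4-C1 is 1.74 Å long (0.64). The same pairs, C2 with S8 and O4 with C1, are the ones to read at the next point. 97% into that stretch the energy stands at -11.4 kcal/mol; C2-S8 is 2.01 Å long (bond order 0.81), O4-C1 is 1.46 Å long (0.92).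

The path goes on beyond the point at 97% of that stretch: the energy there is still 2.4 kcal/mol above the minimum at the product end of the path. The calculation gives a -13.8 kcal/mol reaction energy at B3LYP-D3(BJ)/def2-SVP in the gas phase, in electronic energy, between the minima at the two ends of the path.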